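The forecaster had the drawn structures in front of it, along with the bonds that change, the level and the medium; every energy, length and bond order of the calculation was hidden from it. The reaction as drawn is `[C-:8]#[O+:6].[H]/N=C1/C[NH:2]/[C:3]1=N/[H]>>[H]/N=C1/C[NH:2][C:8](=[O:6])/[C:3]1=N/[H]`. Partner A is `[C-:8]#[O+:6]`, which bears O6 and C8, and partner B is `[H]/N=C1/C[NH:2]/[C:3]1=N/[H]`, which bears N2 and C3.

What do the structures show? Partner B is a four-membered ring. N2 carries one hydrogen and is bonded to a methylene carbon and to C3. C3 carries an exocyclic imine group, and so does the ring carbon bonded to it on the other side. In the product the ring has five members, and C8, with O6 on it, stands between N2 and C3. So N2-C3 breaks, while C8-C3 and N2-C8 form. C8-O6 is drawn triple in partner A and double in the product.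

How high would the barrier be? The forecaster reasoned that the imine on C3 would give N2-C3 partly double character through conjugation. It expected that bond to be hard to stretch. It thought that the neighbouring imine would add rigidity. The forecaster argued that C8 would have to rehybridize as well. The forecaster thought that opening the small ring would pay on the product side, but it expected the break of a conjugated bond with no catalyst to remain costly. The forecaster judged the barrier from these costs.

What would the transition state look like? The forecaster reasoned that the lone pair on N2 would reach for C8 readily. It expected N2-C8 to be close to formed at the transition state. It expected N2-C3 to be stretched past a normal length and still not severed. The forecaster concluded that the transition state would be central, with one bond largely made and the breaking bond partly gone.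

How high is the climb? The level is ωB97M-V/def2-TZVP//B3LYP-D3(BJ)/def2-SVP in the gas phase and the energies are given in electronic energy, unless something else is named; a barrier is counted from the complex of the two partners. For this step the calculation gives a 68.1 kcal/mol barrier in electronic energy above the complex of the two partners at ωB97M-V/def2-TZVP//B3LYP-D3(BJ)/def2-SVP in the gas phase. The blind forecast of 37.0 kcal/mol for the barrier in electronic energy above the complex of the two partners at ωB97M-V/def2-TZVP//B3LYP-D3(BJ)/def2-SVP in the gas phase was 31.1 kcal/mol too low.

What lies at the other end of the path? Across the step the calculation has a reaction energy of -26.6 kcal/mol in electronic energy between the minima at the two ends of the path at ωB97M-V/def2-TZVP//B3LYP-D3(BJ)/def2-SVP in the gas phase.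

How is the cost of the climb shared between the partners? The electronic distortion energy of partner B at B3LYP-D3(BJ)/def2-SVP in the gas phase, 29.8 kcal/mol, is larger than that of partner A, 2.2 kcal/mol. Next comes an electronic interaction energy of 26.7 kcal/mol between the two distorted partners at the transition state at B3LYP-D3(BJ)/def2-SVP in the gas phase. As for the frontier orbitals, the gap from the HOMO of partner B to the LUMO of partner A at B3LYP-D3(BJ)/def2-SVP, 5.8 eV, is smaller than the gap from the HOMO of partner A to the LUMO of partner B at B3LYP-D3(BJ)/def2-SVP, 9.0 eV.

Where do the atoms stand at the top? The bond between the two carbons shows a C8-C3 distance of 1.73 Å at the transition state, against a C8-C3 distance of 1.52 Å at the product end of the path. For the bond from N2 to the incoming carbon, the path shows an N2-C8 distance of 1.37 Å and an N2-C8 distance of 1.70 Å at the transition state. The forecast of 1.70 Å for N2-C8 was exactly right, which counts as a hit. The breaking bond starts from an N2-C3 distance of 1.39 Å at the reactant end of the path and stands at an N2-C3 distance of 1.68 Å at the transition state. The forecast of 1.95 Å for N2-C3 was 0.27 Å too long.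

How far has each bond come? By bond order is meant the Wiberg bond order in the IAO basis, by charge the IAO charge, at B3LYP-D3(BJ)/def2-SVP. The optimised structure has C8-C3 with a bond order of 0.57 at the transition state, N2-C8 with a bond order of 0.64 and N2-C3 with a bond order of 0.63. Beside them stands C8-O6 with a bond order of 2.05. Along the path the bonds change in one stage. C8-C3 has covered 62% of the way to its product bond order at the transition state; N2-C8 has covered 54% of the way to its product bond order; N2-C3 has covered 45% of the way to its product bond order. At the transition state, C8-C3 is further along than N2-C3. On average the three forming and breaking bonds stand at 54% of their change in bond order at the transition state. The blind forecast that the transition state would be central holds: this is a central transition state.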